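`N#C[C@@H:1]1[C:3](=O)[CH:6]=[C:4]1c1ccc([N+](=O)[O-])cc1`

C3-C1 is the bond that has to break in the reaction `N#C[C@@H:1]1[C:3](=O)[CH:6]=[C:4]1c1ccc([N+](=O)[O-])cc1>>N#C/[CH:1]=[C:4](/c1ccc([N+](=O)[O-])cc1)[CH:6]=[C:3]=O`. The step drawn here, read from left to right, is an electrocyclic ring opening of a cyclobutenone to a vinylketene. No new bond has to be made between atoms that start apart: the remaining changes lie in the order of bonds already present. The reactant contains a four-membered ring. Its ring atoms are C1, C3, C6 and C4, each bonded to the next, and C4 is bonded to C1. C3 carries the carbonyl oxygen, C1 carries the cyano group and one hydrogen, C4 carries the nitrophenyl group, and C6 carries one hydrogen. A double bond joins C6 and C4 in the ring. With C3-C1 broken, the drawn product is an open chain running from C1 through C4 and C6 to C3, and the oxygen stays on C3. In that chain, C6-C4 drops to a single bond. C3-C6 rises to a double bond, and C4-C1 rises to a double bond. The cyano group stays on C1 and the nitrophenyl group stays on C4. C3 ends with double bonds to C6 and to oxygen.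

The path is followed through distances and bond orders: bond orders are Wiberg bond orders in the IAO basis. The level here is B3LYP-D3(BJ)/def2-SVP in the gas phase and the kind of energy electronic energy, save where another is named; a barrier is measured from the minimum at the reactant end of the path. The bond to look at along the path is C3-C1, the one that breaks. 23% of the way along the stretch of the path in which the bonds change the electronic energy at B3LYP-D3(BJ)/def2-SVP in the gas phase lies 13.7 kcal/mol above the minimum at the reactant end of the path; C3-C1 measures 1.84 Å (bond order 0.68). How far along the stretch has C3-C1 made half of its change? C3-C1 has made half of its change by 49% of the stretch of the path in which the bonds change. Where does the transition state lie? The transition state lies at 57% of that stretch. How high does that saddle point stand? The climb to it comes to a barrier of 21.3 kcal/mol in electronic energy above the minimum at the reactant end of the path at B3LYP-D3(BJ)/def2-SVP in the gas phase. Beside that figure stands a barrier of 24.2 kcal/mol in electronic energy above the minimum at the reactant end of the path at ωB97M-V/def2-TZVP//B3LYP-D3(BJ)/def2-SVP in the gas phase. How far has the breaking bond C3-C1 come at the transition state? Early or late is judged here by the bond order: the breaking bond has come 61% of its way at the transition state (early under 40%, late over 60%), which makes it late; the place on the way, in per cent of the stretch, is a second measure. The path has a single stage. Beyond the transition state, the atoms to look at are again C3 and C1. 98% of the way along the stretch of the path in which the bonds change the electronic energy at B3LYP-D3(BJ)/def2-SVP in the gas phase lies 12.4 kcal/mol above the minimum at the reactant end of the path; C3-C1 measures 2.52 Å (bond order 0.10). At 98% of that stretch the path is not yet at its end: the energy there lies 18.8 kcal/mol above the minimum at the product end of the path. The step as drawn has a reaction energy of -6.4 kcal/mol in electronic energy between the minima at the two ends of the path at B3LYP-D3(BJ)/def2-SVP in the gas phase.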